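`C/[C:6](C(=O)O)=[C:9](/[OH:1])[C:7](N)=O`

Student: When the amide carbon C7 moves from C9 to C6 in this enol, what does the path look like and how high is the climb?

Tutor: Start with what the drawn structure tells you. The reactant is `C/[C:6](C(=O)O)=[C:9](/[OH:1])[C:7](N)=O`. C6 and C9 are joined by a double bond. C6 carries a methyl group and a carboxylic acid group. C9 carries the hydroxyl oxygen O1 and the carboxamide carbon C7. The product is `[H]/[O+:1]=[C-:9]\[C:6](C)(C(=O)O)[C:7](N)=O`. There C6 bears four carbon neighbours: the methyl group, the acid group, C7 and C9. C9 keeps only C6 and O1, and it is drawn with a negative formal charge next to a positive one on O1. Reading the two drawings side by side, C7-C6 forms and C9-C7 breaks, and the three atoms C6, C7 and C9 make up a three-membered ring at the transition state.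

What would one expect from the structures alone? A forecaster reasoned that turning a conjugated enol into a hydroxycarbene should cost a great deal of energy, so the transition state should be late. It reasoned that C7 could bridge C6 and C9 in a three-membered arrangement, and that the neighbouring oxygen atoms could help carry charge, so the shift should pass in one stage through a single transition state. The forecaster thought that donation from O1 would become effective only once C9 is almost free of C7, and it therefore expected C9-C7 to change before C7-C6. For the barrier, the forecaster assumed a value near the product energy plus an increment.

Now walk along the path. Two conventions are needed. On energies, barriers are counted from the minimum at the reactant end of the path; unless something else is named they are given in electronic energy, in the gas phase, at B3LYP-D3(BJ)/def2-SVP. On the bonds, the bond orders are of Wiberg's kind, in the IAO basis and the charges are IAO charges.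

Look at the triangle of C6, C7 and C9 in the opening part of the stretch, and ask how long its two changing sides are. 27% into the stretch of the path in which the bonds change, the electronic energy at B3LYP-D3(BJ)/def2-SVP in the gas phase stands at 60.4 kcal/mol above the minimum at the reactant end of the path; C7-C6 is 2.14 Å long (bond order 0.12), C9-C7 is 1.68 Å long (0.80).

Next, look at the same two sides close to the product end, and at the energy that goes with them. 96% into that stretch the energy stands at 69.0 kcal/mol; C7-C6 is 1.64 Å long (bond order 0.79), C9-C7 is 2.21 Å long (0.08).

Between these two points lies the top. As for its place, the transition state lies at 64% of the stretch of the path in which the bonds change. On the position: the blind forecast that the transition state would be late does not hold: judged by how far the bond changes have come, the transition state is central.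

Do the two bonds change one after the other? The calculation locates the midpoint of each change: C9-C7 reaches half of its change at 56% of the stretch of the path in which the bonds change, and C7-C6 reaches half of its change at 60% of that stretch. On the sequence: the blind forecast that C9-C7 would change before C7-C6 along the path stays open: the calculation does not settle it. On the shape of the path: the forecast that the path would run in one stage holds: the path runs in one stage.

That leaves your question about the height. For the path just followed the calculation gives a barrier of 78.9 kcal/mol in electronic energy above the minimum at the reactant end of the path at B3LYP-D3(BJ)/def2-SVP in the gas phase. With the energy taken again on the same geometries, the calculation gives a barrier of 75.9 kcal/mol in electronic energy above the minimum at the reactant end of the path at ωB97M-V/def2-TZVP//B3LYP-D3(BJ)/def2-SVP in the gas phase. On the height: the blind forecast of 55.0 kcal/mol for the barrier in electronic energy above the minimum at the reactant end of the path at B3LYP-D3(BJ)/def2-SVP in the gas phase came out 23.9 kcal/mol too low.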